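Start at the reactant end of the path, with the two starting molecules and none of the new bonds in place. The step as drawn is `[CH:7]#[N+:4][CH2-:3].COc1ccccc1[C:2]#[C:1]C>>COc1ccccc1[C:2]1=[C:1](C)[CH:7]=[N:4][CH2:3]1`. The step drawn here, read from left to right, is a 1,3-dipolar cycloaddition of a nitrile ylide to an alkyne.

Take the small partner first, `[CH:7]#[N+:4][CH2-:3]`. C7 carries one hydrogen and is triple-bonded to N4, which bears the plus charge. N4 is joined to C3, a methylene end that bears the minus charge. N4 sits between C7 and C3, so this partner is a chain of three heavy atoms with a carbon at each end. The other partner, `COc1ccccc1[C:2]#[C:1]C`, has C1 and C2 as its alkyne carbons, and neither of them carries a hydrogen. C1 holds a methyl group. C2 holds a benzene ring with a methoxy group on the neighbouring ring carbon.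

Now read across the arrow. C7 bonds to C1 and C3 bonds to C2, so two bonds form: C7-C1 and C3-C2. C1-C2 drops to a double bond, and so does C7-N4. N4 stays joined to C3 in the drawn product. Each substituent stays where it was, the methyl group on C1 and the methoxy-bearing ring on C2. The product, `COc1ccccc1C1=C(C)C=NC1`, holds a five-membered ring with one nitrogen in it. A chemist planning this step wants two things next: a height, and a position on the path.

For the numbers that come, unless something else is named, an energy here is an electronic energy at B3LYP-D3(BJ)/def2-SVP in the gas phase, and a barrier is counted from the complex of the two partners. Also, by bond order is meant the Wiberg bond order in the IAO basis.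

Now watch the pairs C7, C1 and C3, C2. In the calculation, 25% into the stretch of the path in which the bonds change, the electronic energy at B3LYP-D3(BJ)/def2-SVP in the gas phase stands at 14.5 kcal/mol above the complex of the two partners; C7-C1 is 2.36 Å long (bond order 0.23), C3-C2 is 2.52 Å long (0.17).

Where does the transition state lie? The transition state lies at 26% of the stretch of the path in which the bonds change.

How far have the bond changes come there? Judged by how far the bond changes have come at the transition state, 20% on average (under 40% early, over 60% late), the transition state is early; the per cent of the stretch says where it lies on the way, which is another measure.

How high is the barrier for this step? The calculation gives a barrier in electronic energy above the complex of the two partners at B3LYP-D3(BJ)/def2-SVP in the gas phase that comes to 14.5 kcal/mol, with a barrier in electronic energy above the complex of the two partners at ωB97M-V/def2-TZVP//B3LYP-D3(BJ)/def2-SVP in the gas phase that comes to 15.6 kcal/mol right beside it.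

The path runs in one stage.

Back to the two new bonds, C7-C1 and C3-C2. In the computed path, 73% into the stretch of the path in which the bonds change, the electronic energy at B3LYP-D3(BJ)/def2-SVP in the gas phase stands at 28.4 kcal/mol below the complex of the two partners; C7-C1 is 1.76 Å long (bond order 0.88), C3-C2 is 1.99 Å long (0.75). The point at 73% of that stretch is not the path's end: its energy stands 54.7 kcal/mol above the minimum at the product end of the path. The path closes with a reaction energy in electronic energy between the minima at the two ends of the path at B3LYP-D3(BJ)/def2-SVP in the gas phase that comes to -83.1 kcal/mol.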